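`FC(F)(F)[C:4](/[CH:1]=[CH:2]\[CH:7]=[CH2:6])=[CH2:8]>>FC(F)(F)[C:4]1=[CH:1][CH:2]=[CH:7][CH2:6][CH2:8]1`

`C[C:4](/[CH:1]=[CH:2]\[CH:7]=[CH2:6])=[CH2:8]>>C[C:4]1=[CH:1][CH:2]=[CH:7][CH2:6][CH2:8]1`

Taken from left to right as drawn, the one reaction is a 6 pi electrocyclic ring closure and so is the other.

One group is changed between the two structures: the trifluoromethyl member carries a trifluoromethyl group on C4, and the methyl member carries a methyl group there. On the left-hand side of each reaction stands an open chain of six carbons, joined in the line C8, C4, C1, C2, C7, C6. Along that chain, C4-C8, C2-C1 and C6-C7 are drawn as double bonds, with C1-C4 and C7-C2 as single bonds between them. On the right-hand side stands a ring of six carbons that carries the changed group. C6-C8 forms; this new bond joins the two ends of the chain, so the ring closes. None of the links of the chain breaks. C4-C8 drops to a single bond. C2-C1 drops to a single bond. C6-C7 drops to a single bond. C1-C4 rises to a double bond. C7-C2 rises to a double bond. On both sides the changed group sits directly on C4, an atom whose bonds change, and C4 stands next to C8, one end of the new bond.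

Both reaction energies are defined alike: the difference between the reactant and the product, each at its lowest located minimum, with the left-hand side subtracted; the reaction energies compared are electronic ones, from the single level B3LYP-D3(BJ)/def2-SVP; in the solvent model no structure is relaxed again: reactants and products stand as optimised in the gas phase; a difference of 1.0 kcal/mol or less is too close to call; above that, the lower reaction energy is the more negative or less positive one.

The reaction energies in the gas phase are -23.1 kcal/mol (the trifluoromethyl member) and -20.3 kcal/mol (the methyl member): the trifluoromethyl member is lower in reaction energy by 2.8 kcal/mol.

Taken in a conductor-like polarizable continuum model of toluene, the reaction energy is -22.9 kcal/mol in the trifluoromethyl member's case and -19.8 kcal/mol in the methyl member's: the trifluoromethyl member is lower in reaction energy by 3.1 kcal/mol.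

On paper, the methyl member's reaction forwards and the trifluoromethyl member's backwards add up to an exchange, whose energy is the methyl member's reaction energy less the trifluoromethyl member's.

The trifluoromethyl member's reaction energy shifts by +0.2 kcal/mol between the gas phase and the conductor-like model of toluene; the methyl member's shifts by +0.5 kcal/mol; the difference reads +2.8 kcal/mol in the gas phase and +3.1 kcal/mol in the conductor-like model of toluene and so changes by 0.3 kcal/mol.

For this class the count runs over 108 pairs, which draw on 88 reactions: the median sizes are 0.2 kcal/mol for the shift of a reaction energy and 0.1 kcal/mol for the change of a difference; in eight pairs out of ten the change stays at 0.3 kcal/mol or less; of 81 pairs with a lower member in the gas phase, that member is still the lower in the conductor-like model of toluene in 77, the other one in none, and the call is too close in 4; this pair was itself counted.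

If the pair is a new one of this class, estimate the difference in the conductor-like model of toluene by the one in the gas phase; eight times out of ten the two lie within 0.3 kcal/mol; the lower member stays the lower in 77 of 81 pairs that can be ranked; the 0.1 kcal/mol of a difference compares with 0.2 kcal/mol for a reaction energy on its own: at least double; whether the continuum model is right in itself, these counts do not say.

This pair's own difference changes by 0.3 kcal/mol between the two settings, within the rule's 0.3 kcal/mol; the ranking is the same both times: the trifluoromethyl member lies lower in the gas phase and in the conductor-like model of toluene.

How often such an estimate holds was counted on some computed cases of the class; for further cases it may hold less often.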